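`C[C@H:7]1[CH:4]=[C:2](c2ccco2)[CH2:9][C:8](=O)[O:5]1`

How high is the barrier of the step below, and what does that one word stand for when a single saddle point can be quoted as several numbers?

The reactant is a six-membered ring. C7 carries a methyl group and is bonded to the ring oxygen O5. C2 carries a furan ring and is double-bonded to C4. C8 is a carbonyl carbon between O5 and the methylene carbon C9.

The step as drawn is `C[C@H:7]1[CH:4]=[C:2](c2ccco2)[CH2:9][C:8](=O)[O:5]1>>C/[CH:7]=[CH:4]\[C:2](c1ccco1)=[CH2:9].O=[C:8]=[O:5]`.

The step drawn here, read from left to right, is a retro-hetero-Diels-Alder loss of carbon dioxide from a 3,6-dihydro-2-pyranone to a diene.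

Two bonds break: C9-C8 and C7-O5. C9-C2 and C4-C7 each rise to a double bond, O5-C8 also rises to a double bond, and C2-C4 drops to a single bond. How high is the saddle point between these structures? Does its height move from one kind of energy to the next? And from which point is it counted?

The level is ωB97M-V/def2-TZVP//B3LYP-D3(BJ)/def2-SVP in the gas phase and the energies are given in electronic energy, unless something else is named; a barrier is counted from the reactant at its lowest located minimum. For this step the calculation gives a barrier of 48.0 kcal/mol in electronic energy above the reactant at its lowest located minimum at ωB97M-V/def2-TZVP//B3LYP-D3(BJ)/def2-SVP in the gas phase.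

Zero-point energy is the next kind. The step then has a barrier of 45.6 kcal/mol in electronic energy with zero-point energy above the reactant at its lowest located minimum at ωB97M-V/def2-TZVP//B3LYP-D3(BJ)/def2-SVP in the gas phase. Seen as a shift, going from electronic energy to electronic energy with zero-point energy at B3LYP-D3(BJ)/def2-SVP in the gas phase lowers the barrier, counted from the reactant at its lowest located minimum, by 2.4 kcal/mol.

The next rung of the ladder gives the computed step a barrier of 45.8 kcal/mol in enthalpy above the reactant at its lowest located minimum at ωB97M-V/def2-TZVP//B3LYP-D3(BJ)/def2-SVP in the gas phase.

Free energy is the next kind on the ladder, and it comes in two treatments of the low modes and at two standard states. The standard state is the reference concentration at which every dissolved species is taken to stand. The step carries a barrier of 45.9 kcal/mol in free energy (harmonic, 1 atm) above the reactant at its lowest located minimum at ωB97M-V/def2-TZVP//B3LYP-D3(BJ)/def2-SVP in the gas phase. With the reference changed, the step carries a barrier of 45.9 kcal/mol in free energy (harmonic, 1 M) above the reactant at its lowest located minimum at ωB97M-V/def2-TZVP//B3LYP-D3(BJ)/def2-SVP in the gas phase.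

Now the low modes are handled differently. This step then has a barrier of 45.7 kcal/mol in free energy (low modes after Grimme, 1 atm) above the reactant at its lowest located minimum at ωB97M-V/def2-TZVP//B3LYP-D3(BJ)/def2-SVP in the gas phase. The last entry on the ladder is a barrier of 45.7 kcal/mol in free energy (low modes after Grimme, 1 M) above the reactant at its lowest located minimum at ωB97M-V/def2-TZVP//B3LYP-D3(BJ)/def2-SVP in the gas phase.

Every count so far began at the lowest minimum of the reactant. The path through the saddle point has a starting minimum of its own. This start gives a barrier of 46.4 kcal/mol in electronic energy above the minimum at the reactant end of the path at ωB97M-V/def2-TZVP//B3LYP-D3(BJ)/def2-SVP in the gas phase.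

Where does the step lead? It ends at the diene `C=C(/C=C\C)c1ccco1` and `O=C=O`. The calculation closes the step with a reaction energy in electronic energy between the minima at the two ends of the path at B3LYP-D3(BJ)/def2-SVP in the gas phase that comes to 1.5 kcal/mol. Its counterpart is a reaction energy in electronic energy between the minima at the two ends of the path at ωB97M-V/def2-TZVP//B3LYP-D3(BJ)/def2-SVP in the gas phase that comes to 1.8 kcal/mol.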